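`N#C[C:4]#[N+:7][O-:3].CN(C)/[CH:5]=[CH:9]/C#N`

Five atoms carry the whole change at the saddle point: O3, N7 and C4 of `N#CC#[N+][O-]`, and C5 and C9 of `CN(C)/C=C/C#N`. With the labels in place the step reads `N#C[C:4]#[N+:7][O-:3].CN(C)/[CH:5]=[CH:9]/C#N>>CN(C)[C@@H:5]1[C:4](C#N)=[N:7][O:3][C@H:9]1C#N`. In the three-atom partner, C4 bears a cyano group and is drawn with a triple bond to N7, which holds the formal positive charge; O3 holds the negative one. In the alkene partner, C5 bears the dimethylamino group and C9 a cyano group. Two bonds form: C4-C5 closes at the carbon end, and O3-C9 closes at the oxygen end. The drawn structures show C5-C9 as a double bond that drops to a single bond, and C4-N7 as a triple bond that drops to a double bond. The product `CN(C)[C@@H]1C(C#N)=NO[C@H]1C#N` is neutral as drawn and keeps both cyano groups and the amino group as substituents.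

The saddle point and the minima on both sides were optimised at B3LYP-D3(BJ)/def2-SVP in the gas phase; every other level enters as a single point on those geometries. How high is the barrier of this step, and by how much does the number differ when another level is named? What part of it belongs to the dispersion term? For the energies one convention applies: barriers are counted from the separated molecules; unless something else is named they are given in electronic energy, in the gas phase, at B3LYP-D3(BJ)/def2-SVP.

The dispersion term comes up at once, as it is the sole distinction between the names of two of the levels: at B3LYP-D3(BJ)/def2-SVP, in electronic energy, the D3(BJ) dispersion term lowers the barrier, counted from the separated molecules, by 8.3 kcal/mol. The next level to consider differs in both parts of its name: set against B3LYP-D3(BJ)/def2-SVP, ωB97M-V/def2-TZVP//B3LYP-D3(BJ)/def2-SVP raises the barrier, counted from the separated molecules, by 3.9 kcal/mol, both in electronic energy in the gas phase. For the remaining level, set against B3LYP-D3(BJ)/def2-SVP, ωB97X-D/6-311+G(d,p)//B3LYP-D3(BJ)/def2-SVP raises the barrier, counted from the separated molecules, by 4.3 kcal/mol, both in electronic energy in the gas phase.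

The barriers themselves are taken in the same order. The optimisation level itself yields a barrier of 15.8 kcal/mol in electronic energy above the separated molecules at B3LYP-D3(BJ)/def2-SVP in the gas phase. With the dispersion term left out, the calculation finds a barrier of 24.1 kcal/mol in electronic energy above the separated molecules at B3LYP/def2-SVP//B3LYP-D3(BJ)/def2-SVP in the gas phase. The single point that comes next has a barrier of 19.7 kcal/mol in electronic energy above the separated molecules at ωB97M-V/def2-TZVP//B3LYP-D3(BJ)/def2-SVP in the gas phase. The final single point puts the step at a barrier of 20.1 kcal/mol in electronic energy above the separated molecules at ωB97X-D/6-311+G(d,p)//B3LYP-D3(BJ)/def2-SVP in the gas phase.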